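`O=[C:4]1[O:7][CH2:2][C@H:1]1c1ccccn1>>O=[C:4]=[O:7].c1ccc([CH:1]=[CH2:2])nc1`

`O=[C:4]1[O:7][CH2:2][C@@H:1]1Cl>>O=[C:4]=[O:7].Cl[CH:1]=[CH2:2]`

Each of the two reactions drawn here, read from left to right, is a loss of carbon dioxide from a beta-lactone ([2+2] cycloreversion to an alkene).

The single change between the two structures is the group on C1: the 2-pyridyl member carries a pyridine ring there, joined through the ring carbon next to the nitrogen, and the chloro member carries a chlorine atom. Each starting molecule is a cyclic ester with a four-membered ring. Going round that ring, C1 is bonded to the carbonyl carbon C4, C4 to the ring oxygen O7, O7 to the methylene carbon C2, and C2 to C1. In both members, C1-C4 breaks and C2-O7 breaks. No bond forms between atoms that start unbonded. C1-C2 rises to a double bond, and O7-C4 rises to a double bond. The changed group sits directly on C1, a reacting atom, and stays attached to it throughout. C2 carries two hydrogens in both members. One product is carbon dioxide, built from C4, O7 and the carbonyl oxygen. The other is an alkene built from C1 and C2: a pyridine ring with a vinyl group on the carbon next to the nitrogen in the 2-pyridyl member, and vinyl chloride in the chloro member.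

The geometries come from B3LYP-D3(BJ)/def2-SVP for both kinds of energy, the harmonic frequencies from the same level; no lower barrier is named where the two lie within 1.0 kcal/mol; the level B3LYP-D3(BJ)/def2-SVP and the gas phase hold for every barrier here; either member's barrier starts from the reactant at its lowest located minimum; for the free energies every molecule counts as an ideal gas at 1 atm and 298.15 K.

In electronic energy the calculation gives 36.6 kcal/mol for the 2-pyridyl member and 41.3 kcal/mol for the chloro member; the 2-pyridyl member's is the lower by 4.7 kcal/mol.

In free energy one finds a barrier of 33.8 kcal/mol for the 2-pyridyl member and of 37.9 kcal/mol for the chloro member: the two lie 4.1 kcal/mol apart, and the 2-pyridyl member has the lower barrier.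

With the change of the kind of energy the 2-pyridyl member's barrier moves by -2.8 kcal/mol and the chloro member's by -3.4 kcal/mol: the gap (the chloro member's barrier less the 2-pyridyl member's) goes from +4.7 kcal/mol to +4.1 kcal/mol and so moves by 0.6 kcal/mol.

With 196 pairs of 106 reactions of this class counted, 3.1 kcal/mol is the median size of a barrier's move and 0.3 kcal/mol that of a gap's; eight of ten gaps move by 0.7 kcal/mol or less; where the gap is called in electronic energy, in 151 pairs, the order holds in free energy in 142, turns in none and is too close to call in 9; this pair is one of those counted.

Where a further pair of the class comes in, the gap in free energy is estimated as the gap in electronic energy, plus or minus 0.7 kcal/mol in eight cases of ten; against a gap's 0.3 kcal/mol, a barrier's own median move is 3.1 kcal/mol: twice as much or more; what is counted is how the change of the kind of energy carries through a pair, not the error of the harmonic treatment.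

This pair's gap moves by 0.6 kcal/mol, within the 0.7 kcal/mol that eight of ten keep; the pair's order holds: the 2-pyridyl member has the lower barrier in electronic energy and in free energy.

How often such an estimate holds was counted on some computed cases of the class; for further cases it may hold less often.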